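Let us start with what is drawn on the board, `N[C@H:1]([C:9]#[N:7])[CH2:5][CH2:2]O`. C1 carries an amino group and the cyano group, whose carbon is C9 and whose nitrogen is N7. C1 is joined to the methylene carbon C5, and C5 is joined to C2, which bears the hydroxyl group and the hydrogen H2. On the product side we have two fragments, `O[CH:2]=[CH2:5]` and `N[CH:1]=[C:9]=[NH:7]`.

Now the bookkeeping. N7-H2 forms. C2-H2 breaks. C1-C5 breaks, so the chain falls into two pieces. C5-C2 rises to a double bond, C1-C9 rises to a double bond, and C9-N7 drops to a double bond. The reacting atoms H2, C2, C5, C1, C9 and N7 make a ring of six atoms at the transition state.

What would one expect from the structures alone? The forecaster reasoned that the hydrogen transfer and the carbon-carbon cleavage are coupled through one cyclic flow of electrons, so that the path should run in one stage with no intermediate. The forecaster argued that the hydroxyl group on C2 and the amino group on C1 would each ease the fragmentation. The forecaster held that the cyano group would still be a poor taker of hydrogen and that making two unsaturated fragments from a saturated chain should cost energy, so it expected a large barrier. Because the forecaster thought the reaction endothermic, it expected a late transition state. The forecaster reasoned that H2 is light and should be ready to move, while it thought C1-C5 would give way only once the new bond to nitrogen had grown, so C2-H2 was expected to change before C1-C5.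

Before we walk the path we fix our conventions: energies are given in electronic energy at B3LYP-D3(BJ)/def2-SVP in the gas phase, unless something else is named, and a barrier is counted from the minimum at the reactant end of the path. Also, the bond orders are of Wiberg's kind, in the IAO basis.

We begin on the reactant side and look at the gap between N7 and H2 and at the two bonds that must go: at 25% of the stretch of the path in which the bonds change the electronic energy at B3LYP-D3(BJ)/def2-SVP in the gas phase is 40.8 kcal/mol above the minimum at the reactant end of the path, with N7-H2 at 1.74 Å (bond order 0.08), C2-H2 at 1.12 Å (0.85), C1-C5 at 1.98 Å (0.76).

Where is the top of the path? The calculation gives the transition state lies at 57% of the stretch of the path in which the bonds change. On its position: the blind forecast that the transition state would be late holds: judged by how far the bond changes have come, the transition state is late.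

How high is it? The calculation gives a 65.5 kcal/mol barrier in electronic energy above the minimum at the reactant end of the path at B3LYP-D3(BJ)/def2-SVP in the gas phase. Beside it stands a 74.3 kcal/mol barrier in electronic energy above the minimum at the reactant end of the path at ωB97M-V/def2-TZVP//B3LYP-D3(BJ)/def2-SVP in the gas phase. On the height: the blind forecast of 54.0 kcal/mol for the barrier in electronic energy above the minimum at the reactant end of the path at B3LYP-D3(BJ)/def2-SVP in the gas phase came out 11.5 kcal/mol too low.

Beyond the top we look at the same three contacts again, now asking where H2 sits and how the two carbon fragments stand to one another: at 75% of the stretch of the path in which the bonds change the electronic energy at B3LYP-D3(BJ)/def2-SVP in the gas phase is 60.9 kcal/mol above the minimum at the reactant end of the path, with N7-H2 at 1.06 Å (bond order 0.77), C2-H2 at 1.79 Å (0.11), C1-C5 at 2.42 Å (0.13).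

Does the path show one episode of bond change or several? On that question, the blind forecast that the path would run in one stage holds: along the path the bonds change in one stage.

What remains is the sequence of the two breaking bonds. The calculation finds that C2-H2 is half changed at 53% of the stretch of the path in which the bonds change, and that C1-C5 is half changed at 51% of that stretch. At the top, C1-C5 and C2-H2 are about equally far along at the transition state. On the sequence: the blind forecast that C2-H2 would change before C1-C5 along the path stays open: the calculation does not settle it.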